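The bonds to be made between `O=[C:3]=[C:6](F)F` and `CC[C:5]#[C:9]C` join the carbonyl carbon C3 and the fluorine-bearing carbon C6 to the two carbons of the triple bond, C5 and C9. C3 carries the oxygen and C6 both fluorines, while C5 carries the ethyl group and C9 the methyl group. In the same step, C6-C3 drops to a single bond and C5-C9 drops to a double bond. The drawing leaves the pairing open, and two pairings exist. On the heavier-group carbon to carbonyl carbon path, drawn as `O=[C:3]=[C:6](F)F.CC[C:5]#[C:9]C>>CC[C:5]1=[C:9](C)[C:6](F)(F)[C:3]1=O`, C3-C5 and C6-C9 form, and the product is `CCC1=C(C)C(F)(F)C1=O`. On the lighter-group carbon to carbonyl carbon path, drawn as `O=[C:3]=[C:6](F)F.CC[C:5]#[C:9]C>>CC[C:5]1=[C:9](C)[C:3](=O)[C:6]1(F)F`, C3-C9 and C6-C5 form, and the product is `CC[C:5]1=[C:9](C)[C:3](=O)[C:6]1(F)F`. The two pairings have no forming bond in common, and the changes at C6-C3 and C5-C9 belong to both.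

Each product as drawn holds a four-membered ring with one carbonyl group and one carbon bearing two fluorines. In one the ring carbon with the ethyl group is bonded to the carbonyl carbon, and in the other the ring carbon with the methyl group is. Around the ring, old and new bonds alternate.

Throughout, by bond order is meant the Wiberg bond order in the IAO basis, by charge the IAO charge, at B3LYP-D3(BJ)/def2-SVP. Several matters are open. Where on its path does each transition state lie? How high is each barrier? Can the two barriers be told apart? Which of the two forming bonds has come further in each case? How much charge do C5 and C9 carry at each saddle point, and does it sit on the same atom in both?

Take the place of the saddle points on their paths. In the calculation, the transition state is early in both paths.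

Now the heights. What follows is electronic energy at ωB97M-V/def2-TZVP on geometries from B3LYP-D3(BJ)/def2-SVP in the gas phase, with each barrier counted from the separated molecules, wherever nothing else is named. Both paths start from the same two molecules, and the calculation finds that the barrier in electronic energy above the separated molecules at ωB97M-V/def2-TZVP//B3LYP-D3(BJ)/def2-SVP in the gas phase on the lighter-group carbon to carbonyl carbon path, 2.5 kcal/mol, and that on the heavier-group carbon to carbonyl carbon path, 3.3 kcal/mol, are about the same. How far apart do the two stand? The computed result is that the barrier in electronic energy above the separated molecules at ωB97M-V/def2-TZVP//B3LYP-D3(BJ)/def2-SVP in the gas phase of the heavier-group carbon to carbonyl carbon path and that of the lighter-group carbon to carbonyl carbon path lie 0.8 kcal/mol apart, which counts as about the same. As for a verdict between them, the lighter-group carbon to carbonyl carbon path and the heavier-group carbon to carbonyl carbon path lie too close to name a winner.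

What do the two transition states share, and where do they part? Placed next to each other, the two paths are about the same in the mean share of their change in bond order that the two forming bonds have made, the charge on C6, the charge on C3 and the synchronicity, all at the transition state. The atoms that differ between the paths are the partners of C3 and C6, and each pairing has to be read on its own. With C3-C5 and C6-C9 forming, at the transition state of the heavier-group carbon to carbonyl carbon path, C6-C9 is less advanced than C3-C5. With C3-C9 and C6-C5 forming, C3-C9 is further along than C6-C5 at the transition state of the lighter-group carbon to carbonyl carbon path.

The two carbons of the original triple bond come next. The calculation has -0.01 e on C5 at the transition state of the heavier-group carbon to carbonyl carbon path, with 0.05 e on C9. Its counterpart shows 0.00 e on C9 at the transition state of the lighter-group carbon to carbonyl carbon path, with 0.05 e on C5.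

The two products differ only in where the ethyl and methyl groups stand on the ring. How do their reaction energies compare? In the computed energies, the reaction energy in electronic energy between the separate, relaxed molecules of the two sides at ωB97M-V/def2-TZVP//B3LYP-D3(BJ)/def2-SVP in the gas phase on the lighter-group carbon to carbonyl carbon path, -75.5 kcal/mol, and that on the heavier-group carbon to carbonyl carbon path, -75.6 kcal/mol, are about the same.

The method that supplied the geometries gives its own pair of barriers, and there the barrier in electronic energy above the separated molecules at B3LYP-D3(BJ)/def2-SVP in the gas phase on the lighter-group carbon to carbonyl carbon path, -1.2 kcal/mol, and that on the heavier-group carbon to carbonyl carbon path, -0.7 kcal/mol, are about the same.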